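Four bonds are at stake in `C1CC[Se:8]C1.C1CC1[C:7](=[O:5])[O:9][OH:6]>>C1CC[Se:8](=[O:6])C1.C1CC1[C:7]([OH:5])=[O:9]`: Se8-O6 and H6-O5 form, while O6-H6 and O6-O9 break. As drawn, from left to right, this step is an oxidation of a selenide to the selenoxide by a peracid. The selenide `C1CC[Se:8]C1` is a five-membered ring, and the peracid `[O:5]=[C:7]([O:9][OH:6])C1CC1` carries a three-membered carbon ring. Neither ring holds a bond that changes as drawn. In the peracid, H6 sits on O6, O6 is joined to O9, O9 to C7, and O5 is the doubly bonded oxygen on C7. O5 and O6 both belong to the peracid and Se8 to the selenide, so O6 crosses from one molecule to the other while H6 passes between two oxygens of the peracid. As drawn, C7-O5 drops to a single bond and O9-C7 rises to a double bond. The products are the selenoxide `[O:6]=[Se:8]1CCCC1`, with O6 on Se8, and the acid `[O:9]=[C:7]([OH:5])C1CC1`, with the former H6 on O5. The drawing leaves open how high the path climbs and in what sequence these bonds move.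

What follows is electronic energy at B3LYP-D3(BJ)/def2-SVP in the gas phase, with each barrier counted from the complex of the two partners, wherever nothing else is named. The bond orders are of Wiberg's kind, in the IAO basis. Attention goes to Se8 and to the two bonds on O6, O6-H6 and O6-O9. In the calculation, the point at 25% of the stretch of the path in which the bonds change has an electronic energy at B3LYP-D3(BJ)/def2-SVP in the gas phase of 10.1 kcal/mol above the complex of the two partners, with 2.44 Å for Se8-O6 (bond order 0.27), 1.76 Å for H6-O5 (0.10), 0.99 Å for O6-H6 (0.75), 1.66 Å for O6-O9 (0.69).

How high is the barrier? The computed climb comes out as a barrier of 10.7 kcal/mol at B3LYP-D3(BJ)/def2-SVP in the gas phase, in electronic energy, above the complex of the two partners. Beside it stands a barrier of 17.8 kcal/mol at ωB97M-V/def2-TZVP//B3LYP-D3(BJ)/def2-SVP in the gas phase, in electronic energy, above the complex of the two partners.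

And where does the transition state lie? At the transition state the four forming and breaking bonds stand, on average, at 23% of their change in bond order; under 40% counts as early and over 60% as late, so it is early; the per cent of the stretch measures something else, the place on the way.

Of the two bonds on O6, which has moved further at the transition state, and where do Se8-O6 and H6-O5 stand against O6-H6? At the transition state, O6-H6 is less advanced than O6-O9. At the transition state, O6-H6 is less advanced than Se8-O6, and H6-O5 is further along than O6-H6 at the transition state.

Do the bonds change together or one after the other? Along the path O6-O9 changes before H6-O5, and along the path Se8-O6 changes before O6-H6. Along the path H6-O5 and O6-H6 change together, and along the path the bonds change in one stage.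

Where on the stretch does each bond stand at the midpoint of its change? O6-O9 is half changed at 42% of the stretch of the path in which the bonds change, and Se8-O6 is half changed at 54% of that stretch. Turning to H6, H6-O5 is half changed at 90% of that stretch, and O6-H6 is half changed at 92% of that stretch.

Attention then goes to O6-H6 and H6-O5. As computed, the point at 100% of the stretch of the path in which the bonds change has an electronic energy at B3LYP-D3(BJ)/def2-SVP in the gas phase of 11.9 kcal/mol below the complex of the two partners, with 1.78 Å for Se8-O6 (bond order 1.05), 1.08 Å for H6-O5 (0.61), 1.47 Å for O6-H6 (0.25), 2.36 Å for O6-O9 (0.03). At 100% of that stretch the path is not yet at its end: the energy there lies 24.5 kcal/mol above the minimum at the product end of the path. The calculation assigns the step a -36.4 kcal/mol reaction energy at B3LYP-D3(BJ)/def2-SVP in the gas phase, in electronic energy, between the minima at the two ends of the path.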